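In the nitrone `COC(=O)C[N+:3](=[CH2:1])[O-:2]`, the positively charged nitrogen N3 bears three groups: the methylene end C1 through a double bond, the negatively charged oxygen O2, and a methylene carrying a methyl ester group. In its partner `c1coc([C:4]#[N:7])n1`, the cyano carbon C4 is attached to an oxazole ring, at the ring carbon between the ring oxygen and the ring nitrogen, and the cyano nitrogen N7 has no neighbour but C4. The product is `COC(=O)C[N:3]1[CH2:1][N:7]=[C:4](c2ncco2)[O:2]1`. The step drawn here, read from left to right, is a 1,3-dipolar cycloaddition of a nitrone to a nitrile.

The reacting ends of the nitrone are C1 and O2, and those of the cyano group are N7 and C4. Two bonds form, C1-N7 and O2-C4, and none breaks. What is gone is multiple bonding: C1-N3 drops to a single bond, and N7-C4, triple on the left, is a double bond on the right. The product molecule holds a five-membered ring of two carbons, two nitrogens and one oxygen. In that ring, C1 is a methylene between two nitrogens, and C4 has three neighbours: O2, N7 and the oxazole ring. N7 carries no hydrogen. N3 and O2 bear no formal charge on the product side.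

All energies are electronic energies in the gas phase; only the level of the energy changes: the geometries are those of B3LYP-D3(BJ)/def2-SVP; by reaction energy is meant the difference between the separate, relaxed molecules of the two sides. This step's reaction energy reads -24.7 kcal/mol at B3LYP/def2-SVP and -32.3 kcal/mol at B3LYP-D3(BJ)/def2-SVP: the reaction energy shifts by -7.6 kcal/mol. For this class (67 counted steps), the median shift is -5.8 kcal/mol and eight of ten fall between -6.9 kcal/mol and -4.8 kcal/mol; this step, one of those counted, lies under that span. As to a further step of the class, the reaction energy at B3LYP-D3(BJ)/def2-SVP is estimated as the one at B3LYP/def2-SVP less 5.8 kcal/mol, allowing 1.1 kcal/mol, as far as that span reaches from the median; what the margin covers is the shift's spread among the counted steps, not the error of either level. Worked on this step, -24.7 kcal/mol less 5.8 kcal/mol makes -30.5 kcal/mol; at B3LYP-D3(BJ)/def2-SVP the calculation gives -32.3 kcal/mol; the difference, 1.8 kcal/mol, is outside the margin.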